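Start with what the drawing of `C[C@@H:5](CO)[NH:4][CH:6]=[O:9]` shows. N4 carries one hydrogen and sits between two carbons: C5, a stereocentre that also bears a methyl group and a hydroxymethyl group, and C6, the formyl carbon, which holds one hydrogen and a double bond to O9. In the product `[H]/[N:4]=[CH:6]/[O:9][C@@H:5](C)CO` the same carbon C5 hangs on O9, and N4 keeps its hydrogen.

What has to happen to get from one to the other? C5-N4 breaks. C5-O9 forms. N4-C6 rises to a double bond, and C6-O9 drops to a single bond. The methyl and hydroxymethyl groups stay on C5 throughout, and the hydroxyl oxygen takes no part in the list of changes. At the saddle point the reacting atoms N4, C5, C6 and O9 form a ring of four atoms.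

That much is bookkeeping. How high is the climb for moving C5 from nitrogen to oxygen across this ring? And how much does the answer depend on the level that is asked? Before any value means anything, its convention has to be fixed: what follows is electronic energy at B3LYP-D3(BJ)/def2-SVP in the gas phase wherever nothing else is named, with each barrier counted from the minimum at the reactant end of the path. The saddle point and the minima on either side of it were optimised at that level, and every other level is a single point on those geometries.

For the climb itself the calculation gives a barrier of 68.7 kcal/mol in electronic energy above the minimum at the reactant end of the path at B3LYP-D3(BJ)/def2-SVP in the gas phase. Where does the path end relative to its start? The calculation gives a reaction energy of 22.6 kcal/mol in electronic energy between the minima at the two ends of the path at B3LYP-D3(BJ)/def2-SVP in the gas phase.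

Now the sceptic's question: what does a second level give? The calculation then gives a barrier of 73.6 kcal/mol in electronic energy above the minimum at the reactant end of the path at M06-2X/def2-TZVP//B3LYP-D3(BJ)/def2-SVP in the gas phase. As a shift, going from B3LYP-D3(BJ)/def2-SVP to M06-2X/def2-TZVP//B3LYP-D3(BJ)/def2-SVP, in electronic energy in the gas phase, raises the barrier, counted from the minimum at the reactant end of the path, by 4.9 kcal/mol. For the two ends of the path it gives a reaction energy of 18.1 kcal/mol in electronic energy between the minima at the two ends of the path at M06-2X/def2-TZVP//B3LYP-D3(BJ)/def2-SVP in the gas phase.

And a third level? Here the calculation gives a barrier of 70.3 kcal/mol in electronic energy above the minimum at the reactant end of the path at ωB97M-V/def2-TZVP//B3LYP-D3(BJ)/def2-SVP in the gas phase. Its value for the two ends is a reaction energy of 19.2 kcal/mol in electronic energy between the minima at the two ends of the path at ωB97M-V/def2-TZVP//B3LYP-D3(BJ)/def2-SVP in the gas phase. Set against the geometry's own level, going from B3LYP-D3(BJ)/def2-SVP to ωB97M-V/def2-TZVP//B3LYP-D3(BJ)/def2-SVP, in electronic energy in the gas phase, raises the barrier, counted from the minimum at the reactant end of the path, by 1.5 kcal/mol.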